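The forecaster could see the drawn structures, the list of bonds that change, the anti shape of the transition state, the level and the medium. It could see no energy, no length and no bond order from the calculation. The step is `[SH-:5].[CH3:6][CH2:9][F:7]>>[SH2:5].[CH2:6]=[CH2:9].[F-:7]`. As drawn, S5-H6 forms, H6-C6 breaks and C9-F7 breaks, which leaves an alkene, a neutral sulfur hydride and a free halide anion. For the names used below, partner A is `[SH-:5]`, which bears S5, and partner B is `[CH3:6][CH2:9][F:7]`, which bears H6, C6, F7 and C9.

The forecaster reasoned that the leaving group is poor and that its bond to carbon is strong. It thought that the anionic base is soft and would pull the proton off reluctantly. From this the forecaster concluded that the carbon-hydrogen bond should be broken to a large degree before the carbon-fluorine bond yields. The hydrogen was expected to stand roughly midway between carbon and sulfur, and the carbon-fluorine bond was expected to be lengthened yet still some way from broken. The forecaster argued that the products would give little driving force, so the transition state should lie on the product side of the path. For the barrier the forecaster inferred that a poor leaving group and a soft base on an unactivated primary substrate should make the climb a demanding one.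

The geometry comes first. The located saddle point has a single imaginary frequency of 1105i cm-1, and its anti shape appears as an angle H6-C6-C9-F7 of 179° at the transition state, with an angle S5-H6-C6 of 171° at the transition state. The proton starts on carbon, with H6-C6 at 1.10 Å at the reactant end of the path, and the calculation gives H6-C6 at 1.46 Å at the transition state. On this length, the forecast of 1.42 Å for H6-C6 is 0.04 Å shorter than the calculated value and counts as a hit. The bond to the leaving group starts from C9-F7 at 1.42 Å at the reactant end of the path, and the calculation gives C9-F7 at 1.99 Å at the transition state. On this length, the forecast of 1.85 Å for C9-F7 is 0.14 Å shorter than the calculated value and counts as a hit.

How far the bonds have come is a matter of bond orders, and a convention is needed: by bond order is meant the Wiberg bond order in the IAO basis, by charge the IAO charge, at B3LYP-D3(BJ)/ma-def2-SVP (with p functions on hydrogen). In these terms S5-H6 has made 54% of its change in bond order at the transition state, H6-C6 has made 60% of its change in bond order and C9-F7 has made 66% of its change in bond order. On this measure, the forecast that the carbon-hydrogen bond would break ahead of the carbon-fluorine bond does not hold. Over the set, on average the three forming and breaking bonds stand at 60% of their change in bond order. On the position of the saddle point along the path, the blind forecast that the transition state would be late does not hold: the transition state is central.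

The energies remain, and they too need a convention: barriers are counted from the complex of the two partners; the geometries were optimised in that medium too; unless something else is named they are given in electronic energy, in a conductor-like polarizable continuum model of acetonitrile, at ωB97M-V/def2-TZVP//B3LYP-D3(BJ)/ma-def2-SVP (with p functions on hydrogen). Between the two ends of the path the calculation gives a reaction energy of 23.4 kcal/mol in electronic energy between the minima at the two ends of the path at ωB97M-V/def2-TZVP//B3LYP-D3(BJ)/ma-def2-SVP (with p functions on hydrogen) in a conductor-like polarizable continuum model of acetonitrile. For the climb to the saddle point the calculation gives a barrier in electronic energy above the complex of the two partners at ωB97M-V/def2-TZVP//B3LYP-D3(BJ)/ma-def2-SVP (with p functions on hydrogen) in a conductor-like polarizable continuum model of acetonitrile that comes to 46.9 kcal/mol. On the barrier, the blind forecast of 29.0 kcal/mol for the barrier in electronic energy above the complex of the two partners at ωB97M-V/def2-TZVP//B3LYP-D3(BJ)/ma-def2-SVP (with p functions on hydrogen) in a conductor-like polarizable continuum model of acetonitrile lies 17.9 kcal/mol under the calculated value.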